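Start with what hangs on the reacting carbons. In the diene `[CH2:3]=[CH:1][C:7](=[CH2:2])F` the fluorine sits on C7, an inner carbon of the chain, while C2 and C3 are plain methylene ends. In the partner `N#C/[CH:6]=[CH:4]/C#N` each of the alkene carbons C4 and C6 bears one cyano group, and the two groups stand trans across the double bond. The ring closes as C3-C6 forms and C2-C4 forms. C1-C7 rises to a double bond. C3-C1, C7-C2 and C6-C4 each drop to a single bond. The product `N#C[C@@H]1CC=C(F)C[C@H]1C#N` is a cyclohexene that keeps the fluorine on an alkene carbon.

How high is the climb? The forecaster reasoned that the two cyano groups should bring the barrier below that of a bare alkene with a plain diene. It thought that the fluorine would add next to nothing either way. For the reaction energy it expected the usual payoff of trading two pi bonds for two sigma bonds. The forecaster argued that the cyano groups would lose their conjugation with the former alkene, and that eclipsing in the new ring would trim the payoff further.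

A word on bookkeeping: what follows is electronic energy at ωB97M-V/def2-TZVP on geometries from B3LYP-D3(BJ)/def2-SVP in the gas phase wherever nothing else is named, with each barrier counted from the separated molecules. For this saddle point the calculation gives a barrier in electronic energy above the separated molecules at ωB97M-V/def2-TZVP//B3LYP-D3(BJ)/def2-SVP in the gas phase that comes to 18.1 kcal/mol. On the height of the climb, the blind forecast of 19.0 kcal/mol for the barrier in electronic energy above the separated molecules at ωB97M-V/def2-TZVP//B3LYP-D3(BJ)/def2-SVP in the gas phase came out 0.9 kcal/mol too high, which counts as a hit. The blind forecast of -36.0 kcal/mol for the reaction energy in electronic energy between the separate, relaxed molecules of the two sides at ωB97M-V/def2-TZVP//B3LYP-D3(BJ)/def2-SVP in the gas phase came out 12.3 kcal/mol too high.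

That one saddle point carries other labels as well. With vibrations included, going from electronic energy to electronic energy with zero-point energy at B3LYP-D3(BJ)/def2-SVP in the gas phase raises the barrier, counted from the separated molecules, by 1.7 kcal/mol. The enthalpy of activation is the heat content of the transition state minus that of the starting materials, thermal energy of motion included. Here going from electronic energy to enthalpy at B3LYP-D3(BJ)/def2-SVP in the gas phase moves the barrier, counted from the separated molecules, by 0.8 kcal/mol, which counts as about the same. For a chemist who thinks in concentrations the figure to quote is a barrier in free energy (harmonic, 1 M) above the separated molecules at ωB97M-V/def2-TZVP//B3LYP-D3(BJ)/def2-SVP in the gas phase that comes to 30.3 kcal/mol.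

Then there is the question of where the count begins. The two partners can settle into a complex ahead of the reaction, and from there the optimised structures yield a barrier in electronic energy above the complex of the two partners at ωB97M-V/def2-TZVP//B3LYP-D3(BJ)/def2-SVP in the gas phase that comes to 20.0 kcal/mol.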